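Bonds to make and break in `c1ccc([N-:8][N+:7]#[CH:6])cc1.COC(=O)[C:2]#[N:3]>>COC(=O)[c:2]1[n:8](-c2ccccc2)[n:7][cH:6][n:3]1`: C6-N3 forms, joining the carbon end of a three-atom chain to a cyano nitrogen, and N8-C2 forms, joining the nitrogen end of that chain to the cyano carbon, while no bond breaks outright. The chain is the first molecule. Its C6 is a terminal carbon that carries one hydrogen and is triply bonded to N7, which bears the formal positive charge. N8 bears the formal negative charge and carries a phenyl ring. The second molecule is a small methyl ester with a cyano group on its carbonyl carbon. C2 is the cyano carbon, bonded to that carbonyl carbon, and N3 is the terminal cyano nitrogen, with no substituent. C6-N7 and N3-C2 are both drawn triple in the reactants; each comes down in order and stays in the new ring. The product is a neutral five-membered ring of three nitrogens and two carbons. In it, C2 bears the ester group between N3 and N8, N8 bears the phenyl ring between C2 and N7, and C6 keeps its hydrogen between N7 and N3.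

We have computed 55 reactions of this reaction's class ourselves and counted them into a card (a summary in numbers, counted over reactions of one class); as drawn, each of them is a 1,3-dipolar cycloaddition of a nitrile imine to a nitrile; all of them pair a nitrile imine with a nitrile whose cyano group stands on a saturated carbon or an aromatic ring, a cyanoformate ester, a carbamoyl cyanide, a sulfonyl cyanide, or an N,N-disubstituted cyanamide. Energies are electronic energies at ωB97M-V/def2-TZVP//B3LYP-D3(BJ)/def2-SVP in the gas phase; a barrier counts from the separated molecules. From 2.1 kcal/mol to 8.5 kcal/mol run the middle eight tenths of the card's barriers; the median of all is 5.7 kcal/mol. For a member left out, the estimate by the others' median lies 2.3 kcal/mol from its calculated barrier on the mean; it comes within two kcal/mol for 47% of the members. The card's estimate for this reaction, made without it, comes to 5.8 kcal/mol. The calculation on this reaction itself puts the barrier at 4.4 kcal/mol. Against the card's middle eight tenths this barrier lies inside the span. The estimate missed by 1.4 kcal/mol, too high; that is smaller than the card's mean error of 2.3 kcal/mol. At the saddle point, C6-N3: between 1.96 Å and 2.38 Å in eight of ten of the card's reactions, 2.11 Å by the card's estimate, 2.09 Å in the calculation; N8-C2: between 2.14 Å and 2.70 Å in eight of ten of the card's reactions, 2.34 Å by the card's estimate, 2.34 Å in the calculation. Of the two forming bonds, estimate and calculation have the same one as the longer: N8-C2.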